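`C1CC1[C:4]#[N+:3][O-:6].COC(=O)[C:5]#[C:9]C(F)(F)F`

Let us start with the ring of five reacting atoms at the saddle point, C4, N3, O6, C5 and C9, and put the step as drawn on the board: `C1CC1[C:4]#[N+:3][O-:6].COC(=O)[C:5]#[C:9]C(F)(F)F>>COC(=O)[c:5]1[o:6][n:3][c:4](C2CC2)[c:9]1C(F)(F)F`. The step drawn here, read from left to right, is a 1,3-dipolar cycloaddition of a nitrile oxide to an alkyne.

We read the left side slowly. C4 carries a three-membered carbon ring and is triple-bonded to N3. N3 has a formal plus charge, and O6, bonded to it, has a formal minus charge. The second molecule has a triple bond between C5 and C9, with the ester group on C5 and the trifluoromethyl group on C9. On the right, C4-C9 and O6-C5 are the two new bonds. The two molecules have become one molecule with a ring of five atoms, and the formal charges are gone. Each of the three groups stays on its own carbon.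

The saddle point and the minima on both sides are optimised at B3LYP-D3(BJ)/def2-SVP. The other three levels are single points on those same structures. So two questions stand open on the board. How high is the barrier at each level? What does going from the geometry's own level to each of the others do to that number? Unless something else is named, an energy here is an electronic energy at B3LYP-D3(BJ)/def2-SVP in the gas phase and a barrier is counted from the separated molecules.

We take the shifts now, and the barriers themselves afterwards. Our row of levels starts with the one that keeps the basis set of the geometry's own level and changes the functional. From B3LYP-D3(BJ)/def2-SVP to PBE0-D3(BJ)/def2-SVP//B3LYP-D3(BJ)/def2-SVP the barrier, counted from the separated molecules, moves by 0.4 kcal/mol: the two values count as about the same; both barriers are in electronic energy in the gas phase. Next comes the level that keeps this new functional and changes the basis set. From B3LYP-D3(BJ)/def2-SVP to PBE0-D3(BJ)/def2-TZVP//B3LYP-D3(BJ)/def2-SVP the barrier, counted from the separated molecules, rises by 3.5 kcal/mol; both barriers are in electronic energy in the gas phase. The last level in our row keeps that basis set and changes the functional again. From B3LYP-D3(BJ)/def2-SVP to ωB97X-D/def2-TZVP//B3LYP-D3(BJ)/def2-SVP the barrier, counted from the separated molecules, rises by 7.8 kcal/mol; both barriers are in electronic energy in the gas phase.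

Now the barriers, in the same order. Our starting entry is a 2.9 kcal/mol barrier at B3LYP-D3(BJ)/def2-SVP in the gas phase, in electronic energy, above the separated molecules. Beside it we write a 3.3 kcal/mol barrier at PBE0-D3(BJ)/def2-SVP//B3LYP-D3(BJ)/def2-SVP in the gas phase, in electronic energy, above the separated molecules. The third entry on the board is a 6.4 kcal/mol barrier at PBE0-D3(BJ)/def2-TZVP//B3LYP-D3(BJ)/def2-SVP in the gas phase, in electronic energy, above the separated molecules. The row closes with a 10.7 kcal/mol barrier at ωB97X-D/def2-TZVP//B3LYP-D3(BJ)/def2-SVP in the gas phase, in electronic energy, above the separated molecules.

One question remains, and it concerns the two ends of the step. What separates the relaxed molecules on the left from the relaxed product on the right at each level? We begin the second row with a reaction energy of -86.9 kcal/mol at B3LYP-D3(BJ)/def2-SVP in the gas phase, in electronic energy, between the separate, relaxed molecules of the two sides. Its next entry is a reaction energy of -94.6 kcal/mol at PBE0-D3(BJ)/def2-SVP//B3LYP-D3(BJ)/def2-SVP in the gas phase, in electronic energy, between the separate, relaxed molecules of the two sides. Then we add a reaction energy of -88.5 kcal/mol at PBE0-D3(BJ)/def2-TZVP//B3LYP-D3(BJ)/def2-SVP in the gas phase, in electronic energy, between the separate, relaxed molecules of the two sides. The closing entry is a reaction energy of -85.1 kcal/mol at ωB97X-D/def2-TZVP//B3LYP-D3(BJ)/def2-SVP in the gas phase, in electronic energy, between the separate, relaxed molecules of the two sides.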